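Let us start with what sits on the reacting atoms as drawn. Take `c1ccc([C:4]#[N+:6][CH2-:1])cc1.O=C1OC[CH:2]=[CH:7]1>>O=C1OC[C@@H:2]2[C:4](c3ccccc3)=[N:6][CH2:1][C@H:7]12`. On one side we have the ylide `[CH2-:1][N+:6]#[C:4]c1ccccc1`: C1 is a methylene end with a formal negative charge, N6 carries the formal positive charge, and C4 holds the group that varies, here phenyl. On the other side stands `O=C1[CH:7]=[CH:2]CO1`, a five-membered lactone. Its double bond joins C2 and C7. C7 is bonded to the carbonyl carbon of the ester group, and C2 is bonded to the ring methylene next to the ring oxygen. This partner is the same in all five members.

Two bonds form, C4-C2 and C1-C7, and C2-C7 drops to a single bond. That gives `O=C1OC[C@@H]2C(c3ccccc3)=NC[C@H]12`, with a new five-membered ring fused to the lactone ring and a carbon-nitrogen double bond inside the new ring.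

Now what differs. Beside the phenyl ylide we set `[CH2-:1][N+:6]#[C:4]CC` of the ethyl member, `[CH2-:1][N+:6]#[C:4]C` of the methyl member, `[CH2-:1][N+:6]#[C:4]c1ccc(F)cc1` of the 4-fluorophenyl member and `[CH:4]#[N+:6][CH2-:1]` of the hydrogen member. In each of them the group stands directly on a reacting atom, right beside the forming C4-C2 bond. C4 itself lies two bonds from C1, through N6. Three groups of members appear as drawn. Phenyl and 4-fluorophenyl put a ring carbon on C4, and in 4-fluorophenyl the fluorine stands on the ring carbon opposite that one. Ethyl and methyl put a saturated carbon on C4. Hydrogen puts no carbon there at all.

From the structures alone, what should the order of the barriers be? The forecaster reasoned that the hydrogen member would sit lowest, with nothing to delocalize the filled orbital of its ylide and with C4 open. The forecaster expected that methyl would come just above hydrogen, helping a little by weak donation yet adding some size at C4. Ethyl should behave like methyl in its electrons, and it should come next, with a larger group that would have to turn away from the lactone ring. The forecaster argued that phenyl would conjugate with the ylide and spread its charge over the ring, and that this would stabilize the separated reactant and put the barrier clearly above those of methyl and ethyl. The forecaster judged that the fluorine would draw further electron density out of the ylide, and that 4-fluorophenyl would lie marginally above phenyl.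

Now the calculation. Here the level is ωB97M-V/def2-TZVP//B3LYP-D3(BJ)/def2-SVP in the gas phase, energies are told in electronic energy and a barrier is measured from the separated molecules, save where something else is named. The blind forecast that the barriers would rise in the order the hydrogen member, the methyl member, the ethyl member, the phenyl member and the 4-fluorophenyl member does not hold: in rising order of the barrier in electronic energy above the separated molecules at ωB97M-V/def2-TZVP//B3LYP-D3(BJ)/def2-SVP in the gas phase: the ethyl member, 0.6 kcal/mol, and the phenyl member, 0.7 kcal/mol, and the methyl member, 1.0 kcal/mol, and the 4-fluorophenyl member, 1.2 kcal/mol, about the same; the hydrogen member, 2.7 kcal/mol. The five members span a range of 2.1 kcal/mol between the lowest and the highest value of the barrier in electronic energy above the separated molecules at ωB97M-V/def2-TZVP//B3LYP-D3(BJ)/def2-SVP in the gas phase in the series.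

We take one other quantity at a time, and the reaction energy comes up on the board now. In rising order of the reaction energy in electronic energy between the separate, relaxed molecules of the two sides at ωB97M-V/def2-TZVP//B3LYP-D3(BJ)/def2-SVP in the gas phase: the ethyl member, -76.2 kcal/mol, and the methyl member, -76.2 kcal/mol, and the phenyl member, -76.2 kcal/mol, and the 4-fluorophenyl member, -75.7 kcal/mol, about the same; the hydrogen member, -74.0 kcal/mol.

We turn to the saddle point and to the two new bonds, and here the bond orders are of Wiberg's kind, in the IAO basis, at B3LYP-D3(BJ)/def2-SVP. The transition state is early in all five members. Take the phenyl member, where we began: C4-C2 stands at 27% of its change in bond order at the transition state of the phenyl member, and C1-C7 stands at 18% of its change in bond order. The two forming bonds have made 23% of their change in bond order on average. Look at ethyl and methyl: the two forming bonds have made 22% of their change in bond order on average at the transition state of the ethyl member, and the two forming bonds have made 22% of their change in bond order on average at the transition state of the methyl member. For the remaining two, the two forming bonds have made 23% of their change in bond order on average at the transition state of the 4-fluorophenyl member, and the two forming bonds have made 25% of their change in bond order on average at the transition state of the hydrogen member. In the hydrogen member we look at each bond: C4-C2 stands at 29% of its change in bond order, and C1-C7 stands at 20% of its change in bond order.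

How long is C1-C7 at the saddle point in each member? In rising order of the length of C1-C7 at the transition state: the hydrogen member, 2.55 Å; the 4-fluorophenyl member, 2.60 Å, and the phenyl member, 2.61 Å, and the ethyl member, 2.62 Å, and the methyl member, 2.62 Å, about the same.

And how evenly do the two new bonds change? We write up a synchronicity of 0.79 at the transition state of the phenyl member, a synchronicity of 0.79 at the transition state of the ethyl member and a synchronicity of 0.79 at the transition state of the methyl member. Beside them stand a synchronicity of 0.79 at the transition state of the 4-fluorophenyl member and a synchronicity of 0.81 at the transition state of the hydrogen member.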